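Bonds to account for in `CS(=O)(=O)[N:4]=[S@@:3](C)[CH2:1][CH:5]=[CH2:2]>>CS(=O)(=O)[N:4]([CH2:2][CH:5]=[CH2:1])[S:3]C`: C2-N4 forms and C1-S3 breaks.

As drawn, from left to right, this step is a [2,3] rearrangement of an allyl sulfilimine to an N-allyl sulfenamide.

Left side, the sulfilimine: S3 has three partners, a methyl group, C1 of the allyl chain, and N4, to which it is drawn with a double bond. N4 has one further partner, the sulfur of a methanesulfonyl group, and carries no hydrogen. S3 is drawn as a stereocentre. Along the allyl chain, C1 is the methylene end bonded to S3, C5 is the middle carbon with its one hydrogen, and C2 is the terminal methylene end, double-bonded to C5. Neither side of the drawing has a formal charge.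

Right side, the sulfenamide: N4 has three partners, S3, C2 and the sulfonyl sulfur, all through single bonds. S3 has two, N4 and the methyl group, and the product is drawn with no stereocentre. The allyl chain now hangs from N4 by its other end, with C2 as the methylene attached to nitrogen and C1 as the terminal one. C1-C5 rises to a double bond and C2-C5 drops to a single bond. The bond between sulfur and nitrogen is drawn double on the left and single on the right.

One set of geometries, optimised at B3LYP-D3(BJ)/def2-SVP, serves both levels; reaction energies are differences between the reactant and the product, each at its lowest located minimum; electronic energies in the gas phase are used throughout.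

This step's reaction energy is -23.5 kcal/mol at B3LYP-D3(BJ)/def2-SVP and -16.7 kcal/mol at ωB97M-V/def2-TZVP: a shift of +6.8 kcal/mol.

Over 70 counted steps of this class, the shift has its median at +6.8 kcal/mol; +5.8 kcal/mol to +8.2 kcal/mol holds eight of ten; among those counted, this step lies inside that span.

For a further step of this class, the reaction energy at ωB97M-V/def2-TZVP is estimated as the one at B3LYP-D3(BJ)/def2-SVP plus 6.8 kcal/mol, usually to within 1.4 kcal/mol (how far that span reaches from its median); the margin tells how well the one level can stand in for the other in this class, not how accurate either is.

On this step -23.5 kcal/mol plus 6.8 kcal/mol gives -16.7 kcal/mol, which is the value computed at ωB97M-V/def2-TZVP to the tenth; taken over unchanged, the value at B3LYP-D3(BJ)/def2-SVP would lie 6.8 kcal/mol from the one at ωB97M-V/def2-TZVP.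

How often such an estimate holds was counted on some computed cases of the class; for further cases it may hold less often.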